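What can be read off before anything is computed? The two molecules are `C[C:6](C)=[S+:7][O-:4]` and `c1ccc(C[C:5]#[CH:8])nc1`. C6 carries two methyl groups and is joined to S7, which carries O4; the drawing puts a positive charge on sulfur and a negative charge on oxygen. In the alkyne, C5 carries the pyridylmethyl group, C8 carries only hydrogen, and a triple bond joins the two.

What has to be decided? Both ends of the chain C6, S7, O4 must bond to the triple bond, and there are two ways of doing that. The substituted carbon at carbon path, `C[C:6](C)=[S+:7][O-:4].c1ccc(C[C:5]#[CH:8])nc1>>C[C:6]1(C)[S:7][O:4][CH:8]=[C:5]1Cc1ccccn1`, joins C6 to C5 and O4 to C8. The substituted carbon at oxygen path, `C[C:6](C)=[S+:7][O-:4].c1ccc(C[C:5]#[CH:8])nc1>>C[C:6]1(C)[S:7][O:4][C:5](Cc2ccccn2)=[CH:8]1`, joins C6 to C8 and O4 to C5. Each product holds a ring of five atoms, with C5 and C8 joined by a double bond and the C6-S7 double bond now a single bond. The two paths differ only in which partner each alkyne carbon receives.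

What might one anticipate from the drawings alone? The forecaster reasoned that C6 and C5 would make a poor pairing, with the two methyl groups pressed against the pyridylmethyl arm. The forecaster thought that the bare C8 would spare C6 this trouble. The forecaster argued that C6 would be the nucleophilic end, with the largest coefficient in the occupied frontier orbital. It reasoned that C8 would have the larger coefficient in the accepting orbital. The forecaster judged that the best orbital match would join C6 to C8 and O4 to C5. The forecaster expected that the substituted carbon at oxygen path would have the lower barrier. The forecaster expected that this gap would be clear and not marginal.

Unless something else is named, an energy here is an electronic energy at ωB97M-V/def2-TZVP on geometries from B3LYP-D3(BJ)/def2-SVP in the gas phase, and a barrier is counted from the separated molecules. On the two barriers, the blind forecast that the substituted carbon at oxygen path would have the lower barrier holds: the barrier in electronic energy above the separated molecules at ωB97M-V/def2-TZVP//B3LYP-D3(BJ)/def2-SVP in the gas phase on the substituted carbon at oxygen path, 23.0 kcal/mol, is lower than that on the substituted carbon at carbon path, 24.3 kcal/mol. The blind forecast of 3.5 kcal/mol for the gap by which the substituted carbon at oxygen path would lie below the other, both barriers taken in electronic energy above the separated molecules at ωB97M-V/def2-TZVP//B3LYP-D3(BJ)/def2-SVP in the gas phase, came out 2.2 kcal/mol too large.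

Two barriers leave the saddle points themselves unseen. What do they look like? On each path the reacting atoms form a ring of five atoms at the transition state. A sceptic wants two measures there, the distance and the bond order. By bond order is meant the Wiberg bond order in the IAO basis, at B3LYP-D3(BJ)/def2-SVP.

The calculation has C6-C5 at 2.30 Å and O4-C8 at 2.05 Å at the transition state of the substituted carbon at carbon path. Are the two new bonds forming evenly? C6-C5 has made 32% of its change in bond order, and O4-C8 has made 32% of its change in bond order. At the transition state of the substituted carbon at carbon path, C6-C5 and O4-C8 are about equally far along.

The same two questions go to the other path. Its optimised structure has C6-C8 at 2.13 Å and O4-C5 at 2.32 Å at the transition state of the substituted carbon at oxygen path. C6-C8 has made 38% of its change in bond order, and O4-C5 has made 22% of its change in bond order. At the transition state of the substituted carbon at oxygen path, C6-C8 is further along than O4-C5.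

Where along the path do these saddle points stand? The transition state is early in both paths.

With both structures in hand, how do the two paths stand against each other? The substituted carbon at oxygen path is favoured over the substituted carbon at carbon path, of the paths computed, and the barrier in electronic energy above the separated molecules at ωB97M-V/def2-TZVP//B3LYP-D3(BJ)/def2-SVP in the gas phase of the substituted carbon at oxygen path lies 1.3 kcal/mol below that of the substituted carbon at carbon path.

Does the same comparison come out with the method that supplied the geometries? The barrier in electronic energy above the separated molecules at B3LYP-D3(BJ)/def2-SVP in the gas phase on the substituted carbon at carbon path, 13.7 kcal/mol, is higher than that on the substituted carbon at oxygen path, 11.8 kcal/mol.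

What of the two products themselves? The reaction energy in electronic energy between the separate, relaxed molecules of the two sides at ωB97M-V/def2-TZVP//B3LYP-D3(BJ)/def2-SVP in the gas phase on the substituted carbon at carbon path, -47.3 kcal/mol, is higher than that on the substituted carbon at oxygen path, -49.1 kcal/mol.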